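Read the drawing first: `C1CC12[CH:5]=[CH:7][CH:6]=[CH:3]2.CCC[CH:4]=[O:8]>>CCC[C@H:4]1[C@@H:5]2C3(CC3)[C@@H:3]([CH:6]=[CH:7]2)[O:8]1`. The diene `[CH:7]1=[CH:5]C2([CH:3]=[CH:6]1)CC2` has its two ends, C3 and C5, joined to the spiro carbon of a three-membered ring, and each end carries a hydrogen. The aldehyde `CCC[CH:4]=[O:8]` brings C4 and O8, with the propyl group sitting on C4. The partner in the other reaction is `[O:8]=[CH:4]C(F)F`, where difluoromethyl takes that place and the diene stays as it was. Two bonds form, C5-C4 and C3-O8. C4-O8 drops to a single bond, C5-C7 and C6-C3 drop to single bonds, and C7-C6 rises to a double bond. The group that changes stands directly on C4, an atom that gains a bond.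

The forecaster pictured the diene's filled orbital donating into the carbonyl's empty orbital. The forecaster reasoned that the two fluorine atoms would pull through the bond framework and lower that empty orbital. A propyl group should raise it slightly and push the two partners apart in orbital energy. The forecaster judged the two groups to be of like size at the reacting carbon. The forecaster expected the difluoromethyl member to have the lower barrier, and it guessed a size for the gap between the two.

Energies are given in electronic energy at ωB97M-V/def2-TZVP//B3LYP-D3(BJ)/def2-SVP in the gas phase and a barrier is counted from the separated molecules, unless something else is named. The blind forecast that the difluoromethyl member would have the lower barrier holds: the barrier in electronic energy above the separated molecules at ωB97M-V/def2-TZVP//B3LYP-D3(BJ)/def2-SVP in the gas phase for the propyl member, 23.7 kcal/mol, is higher than that for the difluoromethyl member, 14.5 kcal/mol. In the calculation, the barrier in electronic energy above the separated molecules at ωB97M-V/def2-TZVP//B3LYP-D3(BJ)/def2-SVP in the gas phase of the propyl member lies 9.2 kcal/mol above that of the difluoromethyl member. As to the size of that gap, the blind forecast of 4.0 kcal/mol for the gap by which the difluoromethyl member would lie below the other, both barriers taken in electronic energy above the separated molecules at ωB97M-V/def2-TZVP//B3LYP-D3(BJ)/def2-SVP in the gas phase, came out 5.2 kcal/mol too small.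

Now the two transition states, bond by bond. Charges are IAO charges and bond orders are Wiberg bond orders in the IAO basis, at B3LYP-D3(BJ)/def2-SVP. The group stands on C4. The bond to ask about now is C5-C4, and with it the charges on the other reacting atoms. The two members are about the same in the C5-C4 distance, the charge on C5, the charge on C3 and the charge on O8, all at the transition state. Then comes the carbon-oxygen bond that closes the ring: C3-O8 at the transition state of the propyl member, 2.06 Å, is shorter than that bond at the transition state of the difluoromethyl member, 2.13 Å. Within each member the two new bonds can be set against each other. C5-C4 is further along than C3-O8 at the transition state of the difluoromethyl member, and at the transition state of the propyl member, C3-O8 is less advanced than C5-C4. At C4 itself, the atom carrying the group, the charge on C4 at the transition state of the propyl member, 0.16 e, is more positive than that at the transition state of the difluoromethyl member, 0.12 e. As for the position along the path, the transition state is central in both members.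

The products are `CCC[C@@H:4]1[O:8][C@@H:3]2[CH:6]=[CH:7][C@H:5]1C21CC1` and `FC(F)[C@H:4]1[O:8][C@H:3]2[CH:6]=[CH:7][C@@H:5]1C21CC1`, each with a new six-membered ring holding O8. For the end of the step, the reaction energy in electronic energy between the separate, relaxed molecules of the two sides at ωB97M-V/def2-TZVP//B3LYP-D3(BJ)/def2-SVP in the gas phase for the difluoromethyl member, -15.0 kcal/mol, is lower than that for the propyl member, -6.9 kcal/mol.

How does the C3-O8 distance at the transition state go with the barrier?

In this pair the lower barrier in electronic energy above the separated molecules at ωB97M-V/def2-TZVP//B3LYP-D3(BJ)/def2-SVP in the gas phase goes with the longer C3-O8 distance at the transition state.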